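Here is the reaction; read it with me from left to right: `C/[N:1]=[CH:7]/[CH:8]=[CH:9]\[O:3][C:2](=O)c1ccoc1>>C[N:1](/[CH:7]=[CH:8]\[CH:9]=[O:3])[C:2](=O)c1ccoc1`. As drawn, from left to right, this step is a 1,5-shift of an acyl group from oxygen to nitrogen. What sits at the reacting atoms? On the left, N1 carries a methyl group and is double-bonded to C7. O3 is bonded to C9 and to C2, and C2 is a carbonyl carbon bearing a furan ring, attached through a ring carbon that has no bond to the ring oxygen. The reactant is an ester on its oxygen side and an imine on its nitrogen side. How far apart are the two ends? Three carbons lie between O3 and N1: C9, C8 and C7. Which bonds change? N1-C2 forms and O3-C2 breaks: C2 passes from O3 to N1. Along the chain, C9-O3 rises to a double bond, C7-C8 rises to a double bond, and N1-C7 and C8-C9 each drop to a single bond. What do you have on the right? An amide: N1 bears the methyl group, C2 and C7, and C9 is an aldehyde carbon with one hydrogen. The level is B3LYP-D3(BJ)/def2-SVP throughout, and the kind of energy is electronic; the zero of every barrier is the reactant at its lowest located minimum; nothing was optimised in a solvent model: the gas-phase geometries are kept, and the energy in such a model is computed on them as they are. From the gas phase to a conductor-like polarizable continuum model of acetonitrile this step's barrier goes from 12.6 kcal/mol to 9.3 kcal/mol; the shift with the change of medium is -3.3 kcal/mol. With 155 steps of this class counted, the shift of the barrier has -1.8 kcal/mol as its median and -2.9 kcal/mol to -0.5 kcal/mol as the span of eight in ten; this step, itself counted, lies below that span. Should a further step of the class come up, the estimate of the barrier in the conductor-like model of acetonitrile is the value in the gas phase less 1.8 kcal/mol; the margin that goes with the estimate is 1.3 kcal/mol, the span's greatest distance from the median; the margin is as wide as the shift scatters in the class and says nothing of a model's accuracy; at 1.3 kcal/mol the margin is over half of the median's 1.8 kcal/mol: the rule says which way the barrier shifts rather than how far. For the step at hand, 12.6 kcal/mol less 1.8 kcal/mol gives 10.8 kcal/mol; computed in the conductor-like model of acetonitrile, the barrier is 9.3 kcal/mol, so that 1.5 kcal/mol lies between the two, outside the margin; with nothing taken off the gap would be 3.3 kcal/mol.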